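`C=C/[CH:2]=[CH:4]\[CH:3]=[CH:7]/[CH2:9]c1ccoc1>>C=C[CH2:2]/[CH:4]=[CH:3]\[CH:7]=[CH:9]\c1ccoc1`

`C=C/[CH:2]=[CH:4]\[CH:3]=[CH:7]/[CH2:9]C(=O)N(C)C>>C=C[CH2:2]/[CH:4]=[CH:3]\[CH:7]=[CH:9]\C(=O)N(C)C`

Taken from left to right as drawn, each of the two reactions is a [1,5]-sigmatropic hydrogen shift.

Same in both members: an open chain of seven carbons, with C2 carrying a vinyl group at one end and C9 at the other, and the atom labels run the same way along it. Left-hand side, either member: C9 is the saturated end of the chain, holding H9, a second hydrogen and the varied group. Right-hand side, either member: C2 is the saturated carbon, holding the former H9, a second hydrogen and the vinyl group, while C9 holds one hydrogen and the varied group.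

Bond changes, the same for both members: H9-C2 is a new bond and H9-C9 is lost. C9-C7 rises to a double bond, and C3-C4 rises to a double bond. C7-C3 drops to a single bond, and C4-C2 drops to a single bond.

The one group changed: the 3-furyl member has a five-membered ring with one oxygen, joined to C9 through a ring carbon; the dimethylcarbamoyl member has the dimethylcarbamoyl group, joined to C9 through its carbonyl carbon. On both sides of each reaction the group sits directly on C9, an atom whose bonds change. C2 lies four bonds along the chain from C9.

A difference of 1.0 kcal/mol or less is too close to call; above that, the lower reaction energy is the more negative or less positive one; either member's reaction energy is a difference between the reactant and the product, each at its lowest located minimum: right-hand side less left-hand side; reactants and products keep the structures optimised at B3LYP-D3(BJ)/def2-SVP, at whichever level their energy is computed; the four reaction energies are electronic energies, computed for the gas phase.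

The reaction energies at B3LYP/def2-SVP are -0.5 kcal/mol (the 3-furyl member) and 1.8 kcal/mol (the dimethylcarbamoyl member): the 3-furyl member is lower in reaction energy by 2.3 kcal/mol.

Taken at B3LYP-D3(BJ)/def2-SVP, the reaction energy is 0.1 kcal/mol in the 3-furyl member's case and 3.7 kcal/mol in the dimethylcarbamoyl member's; the difference comes to 3.6 kcal/mol, and the lower value belongs to the 3-furyl member.

On paper, the dimethylcarbamoyl member's reaction forwards and the 3-furyl member's backwards add up to an exchange, whose energy is the dimethylcarbamoyl member's reaction energy less the 3-furyl member's.

The 3-furyl member's reaction energy shifts by +0.6 kcal/mol between B3LYP/def2-SVP and B3LYP-D3(BJ)/def2-SVP; the dimethylcarbamoyl member's shifts by +1.9 kcal/mol; that takes the difference from +2.3 kcal/mol to +3.6 kcal/mol: a change of 1.3 kcal/mol.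

From 139 reactions of this class 243 pairs were formed and counted: one reaction energy shifts by 0.7 kcal/mol and a pair's difference by 0.4 kcal/mol (median sizes); in eight pairs out of ten the difference changes by 1.1 kcal/mol at most; for the 134 pairs that can be ranked at B3LYP/def2-SVP, the ranking at B3LYP-D3(BJ)/def2-SVP is the same in 117, reversed in 2 and too close to call in 15; this pair was itself counted for the class.

If a pair is a new one of this class, the difference at B3LYP/def2-SVP is kept as the estimate at B3LYP-D3(BJ)/def2-SVP, with 1.1 kcal/mol either way covering eight cases out of ten; the ranking is kept in 117 of 134 ranked pairs; a difference changes by 0.4 kcal/mol in the median, a reaction energy on its own shifts by 0.7 kcal/mol: more, though not twice as much; the 1.1 kcal/mol reflects how the differences scatter, not how accurate either level is.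

Held against that rule, this pair's difference changes by 1.3 kcal/mol, outside the rule's 1.1 kcal/mol; at B3LYP/def2-SVP as at B3LYP-D3(BJ)/def2-SVP, the lower reaction energy belongs to the 3-furyl member.

How often such an estimate holds was counted on some computed cases of the class; for further cases it may hold less often.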